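We start at the reactant end of the path and write the step on the board: `COC(OC)[C:10]#[N+:7][N-:5][C:4]1=[C:9]([CH3:1])CCC1>>COC(OC)/[CH:10]=[N:7]/[N:5]=[C:4]1/CCC[C:9]1=[CH2:1]`. The step drawn here, read from left to right, is a [1,6] shift of hydrogen from a methyl group, cis to the dipole on the far carbon of the vinyl group, to the nitrile carbon of an N-vinyl nitrile imine, giving an azine. This shift is one of two rival steps of this nitrile imine, and this calculation does not show it to beat the other, ring closure to a 4H-pyrazole.

Let us read the left side atom by atom. C10 carries the dimethoxymethyl group and is drawn triple to N7, which bears the positive charge. N7 is joined to N5, which bears the negative charge. N5 is bonded to C4 of the ring, and C4 is drawn double to C9. C9 holds the methyl carbon C1, and H1 is one of the hydrogens on C1. The ring has five members. C1 and C10 are the two ends of the chain C1, C9, C4, N5, N7, C10.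

Now the right side. The former H1 stands on C10, so H1-C10 forms and H1-C1 breaks. C1-C9 rises to a double bond, and so does C4-N5, while C9-C4 drops to a single bond. N7-C10 is drawn double on this side. N5 and N7 carry no formal charge here. C1 is a methylene end outside the ring, and the dimethoxymethyl group stays as drawn.

A word on how we count. Here the level is B3LYP-D3(BJ)/def2-SVP in the gas phase, energies are told in electronic energy and a barrier is measured from the minimum at the reactant end of the path, save where something else is named. By bond order is meant the Wiberg bond order in the IAO basis, by charge the IAO charge.

Where does the transition state lie? The transition state comes at 51% of the stretch of the path in which the bonds change. Is it early or late? Early or late is judged here by the bond orders: on average the two forming and breaking bonds have come 50% of their way at the transition state (early under 40%, late over 60%), which makes it central; the place on the way, in per cent of the stretch, is a second measure.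

At the saddle point we read the two bonds to H1, H1-C10 and H1-C1. 51% of the way along the stretch of the path in which the bonds change, the electronic energy at B3LYP-D3(BJ)/def2-SVP in the gas phase lies 22.2 kcal/mol above the minimum at the reactant end of the path; H1-C10 measures 1.35 Å (bond order 0.45), H1-C1 measures 1.36 Å (0.47).

How high is the climb from the reactant end? The calculation gives a barrier of 22.2 kcal/mol above the minimum at the reactant end of the path, in electronic energy at B3LYP-D3(BJ)/def2-SVP in the gas phase. Beside it stands a barrier of 22.9 kcal/mol above the minimum at the reactant end of the path, in electronic energy at ωB97M-V/def2-TZVP//B3LYP-D3(BJ)/def2-SVP in the gas phase.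

Our next look at H1-C10 and H1-C1 comes on the product side of the transition state. 98% of the way along the stretch of the path in which the bonds change, the electronic energy at B3LYP-D3(BJ)/def2-SVP in the gas phase lies 8.5 kcal/mol above the minimum at the reactant end of the path; H1-C10 measures 1.10 Å (bond order 0.87), H1-C1 measures 2.06 Å (0.04). The point at 98% of that stretch is not the path's end: its energy stands 29.2 kcal/mol above the minimum at the product end of the path. In the calculation the step carries a -20.7 kcal/mol reaction energy between the minima at the two ends of the path, in electronic energy at B3LYP-D3(BJ)/def2-SVP in the gas phase.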